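As drawn, `Cl/[CH:2]=[CH:7]/[O:5][CH2:4][CH:1]=[CH2:6]>>Cl[C@@H:2]([CH2:6][CH:1]=[CH2:4])[CH:7]=[O:5]` carries one group other than hydrogen on the carbons of its reacting chain: a chlorine atom on C2. C2 also bears one hydrogen and is doubly bonded to C7. C7 bears one hydrogen and the ether oxygen O5. From O5 the chain runs through the methylene carbon C4 to C1, which bears one hydrogen, and it ends at C6, a methylene end doubly bonded to C1.

As drawn, from left to right, this step is a Claisen-type [3,3]-sigmatropic rearrangement of an allyl vinyl or allyl aryl ether, sulfide or amine.

What are the two molecules? The left side is an ether. O5 joins an allyl group, made up of C4, C1 and C6, to a vinyl group, made up of C7 and C2, with the chlorine on the vinyl carbon remote from oxygen. The right side holds no ether oxygen. It is an aldehyde, with O5 doubly bonded to C7, and it keeps a carbon-carbon double bond at the far end of its chain.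

Which bonds form and which break? C2-C6 forms, and it is the one new sigma bond of the step. O5-C4 breaks, and the allyl group leaves the oxygen. Four further bonds change with these two. C7-O5 rises to a double bond. C4-C1 rises to a double bond. C2-C7 drops to a single bond. C1-C6 drops to a single bond.

Where do the atoms end up? The allyl group is now attached through C6, the carbon that was its methylene end. C4, which was bound to O5, has become the methylene end of the new double bond. The chlorine stays on C2, and C2 now bears four different groups: chlorine, hydrogen, the aldehyde carbon C7 and the allyl branch through C6. The product is drawn with one configuration at this carbon.

What shape do the reacting atoms take between the two ends? At the saddle point C2, C7, O5, C4, C1 and C6 form a ring of six atoms, and this ring is a boat.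

Energies are electronic, at B3LYP-D3(BJ)/def2-SVP in the gas phase, counted from the minimum at the reactant end of the path; how far a bond has come means the share made of its change in Wiberg bond order between the path's two ends. The step has a barrier of 29.0 kcal/mol and a reaction energy of -18.4 kcal/mol. The saddle point in numbers: C2-C6 2.45 Å (bond order 0.26) and O5-C4 2.00 Å (bond order 0.37).

43%: so far, on the mean, the two forming and breaking bonds have come at the saddle point; over 2,117 steps of the class, computed alike, the median is 44%, and the middle eight tenths run from 37% to 54%: this step lies inside that span. Of these steps the half with a reaction energy of -16.3 kcal/mol or under has its saddle points at a median of 41%, the other half at 46%: in this class the bonds have come less far at the saddle points of the more downhill steps; this step is of the more downhill half. Over 87 classes computed alike the classes' saddle points lie at a median of 27% in the most downhill third of the classes, by their median reaction energies (-107.9 kcal/mol to -31.5 kcal/mol), of 39% in the middle third and of 51% in the third at the uphill end (-9.5 kcal/mol to +39.7 kcal/mol); this step's class, at -16.3 kcal/mol, stands in the middle third; for related steps textbooks know this direction, the more downhill the earlier the saddle point, as the Hammond postulate. Eight of ten or more of the steps of this step's class keep within 10 points of its median; allow for as much on a next step of the class; less far the more downhill that next step is.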